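`C[CH:9]=[O:5].C=C(C)[N:4]=[CH2:1]`

What has to happen to the bonds? C9-H9 breaks and N4-H9 forms, which moves the aldehyde hydrogen of `C[CH:9]=[O:5]` onto the nitrogen of `C=C(C)[N:4]=[CH2:1]`. In the same step C1-O5 forms, tying the carbonyl oxygen to the methylene carbon, and C1-N4 drops to a single bond. The product is `C=C(C)[NH:4][CH2:1]/[O+:5]=[C-:9]/C`, drawn with a positive formal charge on O5 and a negative one on C9. At the saddle point the reacting atoms H9, N4, C1, O5 and C9 make up a ring of five atoms.

The structures alone say which bonds change; they are silent on the cost. How high is the barrier, and what must be fixed before any such number means something? A convention comes in here: unless something else is named, an energy here is an electronic energy at B3LYP-D3(BJ)/def2-SVP in the gas phase, and a barrier is counted from the separated molecules. The saddle point and the minima beside it were optimised at B3LYP-D3(BJ)/def2-SVP, and every other level is a single point on those geometries. At the geometry's own level the calculation finds a barrier in electronic energy above the separated molecules at B3LYP-D3(BJ)/def2-SVP in the gas phase that comes to 35.4 kcal/mol.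

How much of that number belongs to the level chosen? Take the nearest name to begin with, where the computed value is a barrier in electronic energy above the separated molecules at B3LYP/def2-SVP//B3LYP-D3(BJ)/def2-SVP in the gas phase that comes to 39.3 kcal/mol. As for the shift, set against B3LYP-D3(BJ)/def2-SVP, B3LYP/def2-SVP//B3LYP-D3(BJ)/def2-SVP raises the barrier, counted from the separated molecules, by 3.9 kcal/mol, both in electronic energy in the gas phase.

What does the next level say of the same saddle point? Here the single points yield a barrier in electronic energy above the separated molecules at M06-2X/def2-TZVP//B3LYP-D3(BJ)/def2-SVP in the gas phase that comes to 40.8 kcal/mol. In this case, set against B3LYP-D3(BJ)/def2-SVP, M06-2X/def2-TZVP//B3LYP-D3(BJ)/def2-SVP raises the barrier, counted from the separated molecules, by 5.4 kcal/mol, both in electronic energy in the gas phase.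

One level remains to be asked. It returns a barrier in electronic energy above the separated molecules at ωB97M-V/def2-TZVP//B3LYP-D3(BJ)/def2-SVP in the gas phase that comes to 40.0 kcal/mol. For this one, set against B3LYP-D3(BJ)/def2-SVP, ωB97M-V/def2-TZVP//B3LYP-D3(BJ)/def2-SVP raises the barrier, counted from the separated molecules, by 4.6 kcal/mol, both in electronic energy in the gas phase.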